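Question: for the step `CC(=O)/[CH:5]=[CH:7]/[CH:6]=[CH2:4].Clc1ccccc1[CH:3]=[O:1]>>CC(=O)[C@H:5]1[CH:7]=[CH:6][CH2:4][O:1][C@@H:3]1c1ccccc1Cl`, how high is the barrier at each of the levels of theory available, and what does the reaction energy come to?

Two bonds have to be made: C5-C3, between the carbon that carries the acetyl group and the aldehyde carbon, and C4-O1, between the methylene end of the chain and the aldehyde oxygen. In the same step C3-O1 drops to a single bond, C5-C7 and C6-C4 each drop to a single bond, and C7-C6 rises to a double bond. The product holds a six-membered ring of C5, C7, C6, C4, O1 and C3, and the ortho-chlorophenyl ring stays on C3.

As drawn, from left to right, this step is a hetero-Diels-Alder reaction of a diene with a heterodienophile.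

The saddle point and the minima on both sides were optimised at B3LYP-D3(BJ)/def2-SVP, and every other level is a single point on those geometries. At the saddle point the reacting atoms form a ring of six atoms, and the transition state is exo, with the acetyl carbonyl group s-cis to the C5-C7 double bond. What barrier does the geometry's own level give, and how far from it does each other level lie?

Unless the sentence names something else, read every energy as electronic energy at B3LYP-D3(BJ)/def2-SVP in the gas phase and every barrier as measured from the separated molecules. The climb comes out as a barrier of 19.1 kcal/mol in electronic energy above the separated molecules at B3LYP-D3(BJ)/def2-SVP in the gas phase. For the overall change the calculation returns a reaction energy that comes to -19.0 kcal/mol in electronic energy between the separate, relaxed molecules of the two sides at B3LYP-D3(BJ)/def2-SVP in the gas phase.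

The next level keeps the basis set and takes another functional. It yields a barrier of 17.2 kcal/mol in electronic energy above the separated molecules at PBE0-D3(BJ)/def2-SVP//B3LYP-D3(BJ)/def2-SVP in the gas phase. Set against B3LYP-D3(BJ)/def2-SVP, PBE0-D3(BJ)/def2-SVP//B3LYP-D3(BJ)/def2-SVP lowers the barrier, counted from the separated molecules, by 1.9 kcal/mol; both barriers are in electronic energy in the gas phase. The overall change then stands at a reaction energy that comes to -27.6 kcal/mol in electronic energy between the separate, relaxed molecules of the two sides at PBE0-D3(BJ)/def2-SVP//B3LYP-D3(BJ)/def2-SVP in the gas phase.

The third level keeps that functional and takes another basis set. Here the saddle point stands at a barrier of 20.1 kcal/mol in electronic energy above the separated molecules at PBE0-D3(BJ)/def2-TZVP//B3LYP-D3(BJ)/def2-SVP in the gas phase. The two sides of the reaction are separated by a reaction energy that comes to -22.6 kcal/mol in electronic energy between the separate, relaxed molecules of the two sides at PBE0-D3(BJ)/def2-TZVP//B3LYP-D3(BJ)/def2-SVP in the gas phase.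

The remaining level keeps this basis set and takes a different functional once more. Its answer for the climb is a barrier of 26.8 kcal/mol in electronic energy above the separated molecules at ωB97X-D/def2-TZVP//B3LYP-D3(BJ)/def2-SVP in the gas phase. Set against B3LYP-D3(BJ)/def2-SVP, ωB97X-D/def2-TZVP//B3LYP-D3(BJ)/def2-SVP raises the barrier, counted from the separated molecules, by 7.7 kcal/mol; both barriers are in electronic energy in the gas phase. For the overall change this single point gives a reaction energy that comes to -19.4 kcal/mol in electronic energy between the separate, relaxed molecules of the two sides at ωB97X-D/def2-TZVP//B3LYP-D3(BJ)/def2-SVP in the gas phase.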